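`CC[c:3]1o[cH:1][cH:6][cH:5]1.C[N:7]=[O:2]>>CC[C@@:3]12O[C@@H:1]([CH:6]=[CH:5]1)[O:2][N:7]2C`

`CC(=O)N[c:3]1o[cH:1][cH:6][cH:5]1.C[N:7]=[O:2]>>CC(=O)N[C@:3]12O[C@H:1]([CH:6]=[CH:5]1)[O:2][N:7]2C`

Each of the two reactions drawn here, read from left to right, is a hetero-Diels-Alder reaction of a diene with a heterodienophile.

The single change between the two structures lies on C3 of the furan: the ethyl member carries an ethyl group there, and the acetamido member carries an acetamido group, bonded through its nitrogen. The rest of the two drawings is identical. In each reaction the furan ring is the diene, with C3 and C1 as the two carbons flanking the ring oxygen and C5 and C6 as the inner carbons. Nitrosomethane is the heterodienophile; its N7 bears the methyl group and is double-bonded to O2. Two bonds form: C3-N7 and C1-O2. No connection between atoms breaks. C3-C5 drops to a single bond, and so does C6-C1. C5-C6 rises to a double bond. N7-O2 drops to a single bond. The changed group stands directly on a reacting atom, C3, which takes on the new bond to N7; C1 carries a hydrogen. Each product is a bridged bicycle with C3 and C1 as its bridgeheads. Three bridges join them: the ring oxygen, the pair C5 and C6, and the pair N7 and O2, with the methyl group still on N7.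

One set of geometries, from B3LYP-D3(BJ)/def2-SVP, serves both levels; two barriers that lie 1.0 kcal/mol or less apart count as too close to call; both members' barriers are counted from the separated molecules; the kind of energy and the medium stay the same throughout: electronic energy, in the gas phase.

At B3LYP/def2-SVP the calculation gives 18.7 kcal/mol for the ethyl member and 17.6 kcal/mol for the acetamido member: the acetamido member has the lower one, by 1.1 kcal/mol.

The ethyl member's barrier stands at 11.7 kcal/mol and the acetamido member's at 10.7 kcal/mol at B3LYP-D3(BJ)/def2-SVP: 1.0 kcal/mol apart, and so too close to call.

The barriers move by -7.0 kcal/mol for the ethyl member and by -6.9 kcal/mol for the acetamido member between B3LYP/def2-SVP and B3LYP-D3(BJ)/def2-SVP: the gap (the acetamido member's barrier less the ethyl member's) goes from -1.1 kcal/mol to -1.0 kcal/mol and so moves by 0.1 kcal/mol.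

For the 509 pairs counted in this class, which 516 reactions make up, by size, the median move is 7.2 kcal/mol for a barrier and 0.3 kcal/mol for a gap, and eight gaps of ten move by 0.8 kcal/mol or less; of the 349 pairs whose gap is called at B3LYP/def2-SVP, the order is kept at B3LYP-D3(BJ)/def2-SVP by 322, turned round by 2 and too close to call for 25; the count holds this pair too.

Where a further pair of the class comes in, carry the gap over from B3LYP/def2-SVP to B3LYP-D3(BJ)/def2-SVP unchanged and allow 0.8 kcal/mol, which covers eight cases of ten; the barriers themselves move at least twice as far: 7.2 kcal/mol in the median against 0.3 kcal/mol; the 0.8 kcal/mol comes from the spread of the gaps' moves and holds nothing of the error of either level.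

This pair's gap moves by 0.1 kcal/mol, within the 0.8 kcal/mol that eight of ten keep; the pair's order, called at B3LYP/def2-SVP, comes too close to call at B3LYP-D3(BJ)/def2-SVP.

How often such an estimate holds was counted on some computed cases of the class; for further cases it may hold less often.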